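I start with the ring where the bonds change. Here is the step as drawn: `C=C/C=C/[c:6]1o[cH:1][cH:8][cH:3]1.O=C1C=C(Br)C(=O)[CH:9]=[CH:4]1>>C=C/C=C/[C@@:6]12O[C@@H:1]([CH:8]=[CH:3]1)[C@H:9]1C(=O)C(Br)=CC(=O)[C@@H:4]21`. At the transition state the reacting atoms form a ring of six atoms: C6, C3, C8, C1, C9 and C4. The shape is endo: the rest of the ring that holds C4 and C9 points towards the inner carbons C3 and C8.

Now I read the partners. The ring oxygen bridges C6 and C1. C6 carries the open chain with its two double bonds. C4 and C9 are the two hydrogen-bearing carbons of the double bond in the ring with two carbonyl groups, and the bromine stands on that ring's other double bond.

Two bonds form: C6-C4 and C1-C9. C3-C8 rises to a double bond. C6-C3 and C8-C1 each drop to a single bond, and C4-C9 drops to a single bond.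

As drawn, from left to right, this step is a Diels-Alder reaction.

So how high is the barrier? From where do I count it? Does the number stay put when the method changes? I fix my convention now. Unless something else is named, barriers are counted from the separated molecules and given in electronic energy, in the gas phase, at ωB97M-V/def2-TZVP//B3LYP-D3(BJ)/def2-SVP. The calculation gives a barrier that comes to 13.3 kcal/mol in electronic energy above the separated molecules at ωB97M-V/def2-TZVP//B3LYP-D3(BJ)/def2-SVP in the gas phase.

Next, the starting point. Two partners offer two zeros: the separated molecules, and the complex they form at the reactant end of the path. Counted from the complex of the two partners the barrier in electronic energy at B3LYP-D3(BJ)/def2-SVP in the gas phase is 11.0 kcal/mol higher than counted from the separated molecules. Keep basis-set superposition in mind: with a double-zeta basis, partners that sit close use each other's basis functions, so the complex and the saddle point both come out a few kcal/mol too low relative to the separated molecules. Now I keep the complex as my zero and return to my convention. From there I have a barrier that comes to 21.1 kcal/mol in electronic energy above the complex of the two partners at ωB97M-V/def2-TZVP//B3LYP-D3(BJ)/def2-SVP in the gas phase.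

Next, the method. I hold the geometries fixed and change only the energy calculation. In the calculation, with the saddle point and the minima on both sides kept as optimised at B3LYP-D3(BJ)/def2-SVP, the barrier in electronic energy above the separated molecules in the gas phase comes to 10.8 kcal/mol at B3LYP-D3(BJ)/def2-SVP, 14.6 kcal/mol at B3LYP-D3(BJ)/def2-TZVP, 11.4 kcal/mol at M06-2X/6-31G(d) and 13.3 kcal/mol at ωB97M-V/def2-TZVP. I take the shifts one at a time. With B3LYP-D3(BJ)/def2-SVP as the reference, B3LYP-D3(BJ)/def2-TZVP//B3LYP-D3(BJ)/def2-SVP gives a barrier, counted from the separated molecules, that is 3.8 kcal/mol higher, in electronic energy in the gas phase. Then the other method: with B3LYP-D3(BJ)/def2-SVP as the reference, M06-2X/6-31G(d)//B3LYP-D3(BJ)/def2-SVP moves the barrier, counted from the separated molecules, by no more than 0.6 kcal/mol, in electronic energy in the gas phase: the two values count as about the same.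

Last, the surroundings. I go through four continuum settings in turn. At B3LYP-D3(BJ)/def2-SVP, in electronic energy, a conductor-like polarizable continuum model of acetonitrile in place of the gas phase lowers the barrier, counted from the separated molecules, by 1.3 kcal/mol. Then at B3LYP-D3(BJ)/def2-SVP, in electronic energy, the SMD (solvation model based on density) continuum model of acetonitrile in place of the gas phase moves the barrier, counted from the separated molecules, by 0.5 kcal/mol: the two values count as about the same. Then at B3LYP-D3(BJ)/def2-SVP, in electronic energy, a conductor-like polarizable continuum model of toluene in place of the gas phase moves the barrier, counted from the separated molecules, by 0.7 kcal/mol: the two values count as about the same. Then at B3LYP-D3(BJ)/def2-SVP, in electronic energy, the SMD (solvation model based on density) continuum model of toluene in place of the gas phase moves the barrier, counted from the separated molecules, by 0.7 kcal/mol: the two values count as about the same.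

Where does the step lead? The step shows a reaction energy that comes to 11.1 kcal/mol in electronic energy between the minima at the two ends of the path at B3LYP-D3(BJ)/def2-SVP in the gas phase. The step has a reaction energy that comes to 0.2 kcal/mol in electronic energy between the minima at the two ends of the path at ωB97M-V/def2-TZVP//B3LYP-D3(BJ)/def2-SVP in the gas phase.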